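`CC(=O)[CH:5]=[N+:8]=[N-:7].CC/[CH:1]=[N:4]/C`

Two bonds have to be made here, C5-C1 and N7-N4, and two drawn double bonds have to give way: C5-N8 drops to a single bond, and C1-N4 drops to a single bond. The reaction as drawn is `CC(=O)[CH:5]=[N+:8]=[N-:7].CC/[CH:1]=[N:4]/C>>CC[C@H:1]1[C@@H:5](C(C)=O)[N:8]=[N:7][N:4]1C`. On the left stands `CC(=O)[CH:5]=[N+:8]=[N-:7]`: C5 carries one hydrogen and an acetyl group and is bonded to N8, and N8 is bonded in turn to the end nitrogen N7. N8 bears a formal positive charge and N7 a formal negative charge. Next to it stands `CC/[CH:1]=[N:4]/C`: C1 carries one hydrogen and an ethyl group, and N4 carries a methyl group. Every atom of both partners reappears in `CC[C@H:1]1[C@@H:5](C(C)=O)[N:8]=[N:7][N:4]1C`, a ring of five atoms that runs C1, C5, N8, N7, N4 and back to C1. The acetyl group stays on C5, the ethyl group on C1 and the methyl group on N4, and the drawn formal charges are gone. C1 and C5 each hold four different groups in that ring, and the drawing fixes the configuration at both.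

As drawn, from left to right, this step is a 1,3-dipolar cycloaddition of a diazo compound to an imine.

At the transition state the reacting atoms form a ring of five atoms, and the carbonyl group on C5 is s-trans: its oxygen lies on the side of its bond to C5 away from the double bond C5-N8.

Two conventions hold from here on. The setting, unless another is named: electronic energy, B3LYP-D3(BJ)/def2-SVP, the gas phase, with a barrier measured from the complex of the two partners. The charges are IAO charges and the bond orders are of Wiberg's kind, in the IAO basis.

Take the gap between C5 and C1 and the gap between N7 and N4, the two places where the new bonds arise: at 25% of the stretch of the path in which the bonds change, the electronic energy at B3LYP-D3(BJ)/def2-SVP in the gas phase is 24.9 kcal/mol above the complex of the two partners, with C5-C1 at 2.29 Å (bond order 0.21), N7-N4 at 2.26 Å (0.17).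

How high is the pass between the two ends of the path? The calculation finds a barrier that comes to 29.1 kcal/mol in electronic energy above the complex of the two partners at B3LYP-D3(BJ)/def2-SVP in the gas phase. Beside it stands a barrier that comes to 29.4 kcal/mol in electronic energy above the complex of the two partners at ωB97M-V/def2-TZVP//B3LYP-D3(BJ)/def2-SVP in the gas phase.

Where does the transition state lie? 42% of the stretch of the path in which the bonds change lies before the transition state.

How far have the two forming bonds come there? The two forming bonds have made 40% of their change in bond order at the transition state, on average: by that measure (under 40% early, over 60% late) it is central; where it lies on the way, in per cent of the stretch, is another measure.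

The path runs in one stage.

Now return to C5 and C1 and to N7 and N4, the atoms of the two new bonds: at 98% of the stretch of the path in which the bonds change, the electronic energy at B3LYP-D3(BJ)/def2-SVP in the gas phase is 0.0 kcal/mol above the complex of the two partners, with C5-C1 at 1.56 Å (bond order 0.96), N7-N4 at 1.44 Å (1.04).

At 98% of that stretch the path is not yet at its end: the energy there lies 9.1 kcal/mol above the minimum at the product end of the path. The step as a whole comes with a reaction energy that comes to -9.1 kcal/mol in electronic energy between the minima at the two ends of the path at B3LYP-D3(BJ)/def2-SVP in the gas phase.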